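`O=[c:9]1[o:1][c:4](-c2cccc(C(F)(F)F)c2)[n:7][s:5]1`

Two groups sit on the reacting atoms: C4 carries a phenyl ring with a trifluoromethyl group at the meta position, and C9 carries a carbonyl oxygen outside the ring. The step as drawn is `O=[c:9]1[o:1][c:4](-c2cccc(C(F)(F)F)c2)[n:7][s:5]1>>O=[C:9]=[O:1].FC(F)(F)c1cccc([C:4]#[N+:7][S-:5])c1`. As drawn, from left to right, this step is a loss of carbon dioxide from a 1,3,4-oxathiazol-2-one to a nitrile sulfide.

The starting molecule is built on a five-membered ring of two carbons, one oxygen, one nitrogen and one sulfur. In that ring, C9 is bonded to O1 and S5, C4 is bonded to O1 and N7, and N7 is bonded to S5. It carries no formal charges.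

Two bonds break, C4-O1 and S5-C9. That cuts the ring into a piece of two ring atoms, C9 and O1, with the carbonyl oxygen, and a piece of three ring atoms, C4, N7 and S5, with the phenyl ring. No pair of atoms is joined on the product side that was not already joined in the ring.

The product side holds two molecules. One is carbon dioxide, with C9 at its centre and O1 and the former carbonyl oxygen as its two ends. C9-O1 rises to a double bond. The other is the nitrile sulfide, an open chain of C4, N7 and S5 with the phenyl ring on C4. In it, a triple bond joins C4 and N7, and S5 is the end atom, bonded to N7 alone. N7 bears a formal positive charge and S5 a formal negative charge.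

Each reaction energy is taken between the separate, relaxed molecules of the two sides; the geometries come from B3LYP-D3(BJ)/def2-SVP and stay the same at both levels; all energies are electronic energies in the gas phase. This step's reaction energy reads 15.0 kcal/mol at B3LYP-D3(BJ)/def2-SVP and 12.0 kcal/mol at B3LYP-D3(BJ)/def2-TZVP: the reaction energy shifts by -3.0 kcal/mol. In this class, with 261 steps counted, the median shift is -2.9 kcal/mol and eight of ten fall between -3.2 kcal/mol and -2.2 kcal/mol; among those counted, this step lies inside that span. With a further step of this class in hand, take 2.9 kcal/mol off the value at B3LYP-D3(BJ)/def2-SVP, and the result estimates its reaction energy at B3LYP-D3(BJ)/def2-TZVP, with a margin of 0.7 kcal/mol, that span's farthest reach from its median; what the margin covers is the shift's spread among the counted steps, not the error of either level. On this step: 15.0 kcal/mol less 2.9 kcal/mol gives 12.1 kcal/mol, against 12.0 kcal/mol at B3LYP-D3(BJ)/def2-TZVP, 0.1 kcal/mol away, inside the margin. B3LYP-D3(BJ)/def2-TZVP puts this step's reaction energy too low: on the same geometries ωB97M-V/def2-TZVP gives +22.6 kcal/mol.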